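`Fc1ccc([C:8]2(c3ccc(F)cc3)[N:4]=[N:2][CH2:3][S:7]2)cc1`

The bonds to break are C3-N2 and N4-C8, and the reaction that holds them is `Fc1ccc([C:8]2(c3ccc(F)cc3)[N:4]=[N:2][CH2:3][S:7]2)cc1>>Fc1ccc([C-:8](c2ccc(F)cc2)[S+:7]=[CH2:3])cc1.[N:4]#[N:2]`. As drawn, from left to right, this step is a loss of dinitrogen from a 2,5-dihydro-1,3,4-thiadiazole to a reactive thiocarbonyl ylide, which goes on to a thiirane in the Barton-Kellogg olefination.

The starting material, `Fc1ccc([C:8]2(c3ccc(F)cc3)[N:4]=[N:2][CH2:3][S:7]2)cc1`, is a five-membered ring made of one sulfur, two nitrogens and two carbons. The ring holds a double bond between N2 and N4. C3 is a plain methylene carbon with two hydrogens, tied to N2 on one side and to S7 on the other. C8 has no hydrogen: it bears two para-fluorophenyl groups and is tied to N4 and S7. N2 and N4 each hold one carbon in the starting material, C3 and C8 respectively.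

The product side has two molecules. One is `[N:4]#[N:2]`, plain dinitrogen, built from N2 and N4 with no carbon attached. The other is `[CH2:3]=[S+:7][C-:8](c1ccc(F)cc1)c1ccc(F)cc1`, an open chain with the sulfur S7 in the middle, a methylene end at C3 and the diaryl carbon C8 at the other end. Cutting C3-N2 and N4-C8 opens the ring and frees N2 and N4 as one molecule. No bond forms between atoms that were apart in the starting material. N2-N4 rises to a triple bond, and C3-S7 rises to a double bond. The starting material is drawn with no formal charges, whereas the chain carries a plus on S7 and a minus on C8.

A reaction energy here is the product side's energy less the reactant side's, taken between the separate, relaxed molecules of the two sides; energies, geometries and harmonic frequencies alike come from B3LYP-D3(BJ)/def2-SVP, gas phase; in this class one molecule becomes two; each species counts as an ideal gas at 1 atm, 298.15 K. For this step the calculation gives a reaction energy of 3.5 kcal/mol in electronic energy and of -11.7 kcal/mol in free energy: its correction is -15.2 kcal/mol. -12.2 kcal/mol is the entropy term by itself: splitting one molecule into two trades vibration for translation and rotation; zero-point energy and thermal enthalpy make up the other -3.0 kcal/mol of the correction. For the 8,144 computed steps of whatever class in which one molecule becomes two, the largest with 24 non-hydrogen atoms, the corrections have their median at -15.1 kcal/mol; -17.1 kcal/mol to -13.3 kcal/mol holds four in five; a step of an unknown class can go by this: take 15.1 kcal/mol off its electronic reaction energy, give or take 2.0 kcal/mol. The margin is too narrow for some kinds of splitting, though, which take off about 18 kcal/mol. In this class by itself 31 steps are counted: a median correction of -15.2 kcal/mol, with four in five from -16.4 kcal/mol to -14.6 kcal/mol; this step's own correction lies inside that range. On a further step of the class the estimate of the reaction energy in free energy is its electronic reaction energy less 15.2 kcal/mol, give or take 1.2 kcal/mol, that range's farthest reach from its median; such a margin covers the correction alone and says nothing of how accurate either reaction energy is. Here the rule by the count of molecules yields -11.6 kcal/mol and the calculation -11.7 kcal/mol: a gap of 0.1 kcal/mol, inside that rule's margin of 2.0 kcal/mol. With the class's median, 3.5 kcal/mol less 15.2 kcal/mol, the estimate for this step, -11.7 kcal/mol, meets the computed value to the tenth; on this step the class's rule is the closer of the two. B3LYP-D3(BJ)/def2-SVP puts this step's electronic reaction energy too high: on the same geometries ωB97M-V/def2-TZVP gives +0.9 kcal/mol.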